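Two bonds have to break in `C[C@H:3]1[CH:8]=[C:1](C2CCCC2)[CH2:7][S:6]1(=O)=O>>C/[CH:3]=[CH:8]/[C:1](C1CCCC1)=[CH2:7].O=[S:6]=O`: C3-S6 and C7-S6, the two links between sulfur and carbon. No pair of atoms that stands unbonded in the reactant is bonded in the products. Three carbon-carbon bonds change their order: C3-C8 rises to a double bond, C1-C7 rises to a double bond, and C8-C1 drops to a single bond.

What does the reactant look like as drawn? `C[C@H:3]1[CH:8]=[C:1](C2CCCC2)[CH2:7][S:6]1(=O)=O` is a five-membered ring of one sulfur and four carbons, running S6, C3, C8, C1, C7 and back to S6. The sulfur carries two oxygens. C3 carries a methyl group and one hydrogen and is a stereocentre. C8 carries one hydrogen and is double-bonded to C1, which carries the cyclopentyl group. C7 is a methylene group.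

What leaves the ring? S6 departs with both its oxygens still attached, as `O=S=O`, which is sulfur dioxide.

What stays behind? The four carbons remain joined as a chain, C3, C8, C1, C7, and that chain is the diene `[CH2:7]=[C:1](/[CH:8]=[CH:3]/C)C1CCCC1`. Its double bonds are C3-C8 and C1-C7, with the single bond C8-C1 between them. C7 is the bare methylene end, C3 is the end with the methyl group, and the cyclopentyl group stays on C1, an inner atom of the chain. C3 is a stereocentre no longer, and the double bond between C3 and C8 is drawn trans, with the methyl group and C1 on opposite sides.

How do the two bonds to sulfur differ as drawn? C3-S6 ends at a carbon with a methyl group, C7-S6 at a carbon with two hydrogens.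

How high is the saddle point between the reactant and the two products?

No structure was relaxed in a solvent: each number there rests on single points at the gas-phase geometries and is set against the gas phase; energies are electronic, at B3LYP-D3(BJ)/def2-SVP, the barrier counted from the minimum at the reactant end of the path; 0.5 kcal/mol or less counts as about the same. The calculation gives the step a barrier of 18.7 kcal/mol in the gas phase.

For acetonitrile, the conductor-like model raises the barrier by 0.4 kcal/mol; SMD raises it by 0.4 kcal/mol: both count as about the same as in the gas phase. For toluene, the conductor-like model raises the barrier by 0.3 kcal/mol; SMD raises it by 0.3 kcal/mol: both count as about the same as in the gas phase. Acetonitrile and toluene leave the barrier about where the other does, 0.1 kcal/mol apart, both in the conductor-like model.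

The charges are IAO charges. The labelled atoms are the ring atoms as drawn, the sulfur S6 and the carbons C3, C8, C1 and C7: at them C3-S6 and C7-S6 break, C3-C8 and C1-C7 rise to double bonds, and C8-C1 drops to a single bond. Signs aside, the labelled atoms bear 0.61 e less charge at the transition state than at the reactant end of the path. In every 100 steps computed alike whose labelled atoms bear over 0.10 e less charge, signs aside, at the transition state, acetonitrile in the conductor-like model lowers the barrier in 31, raises it in 34 and leaves it about the same in 35: this step belongs to the 35 with about the same barrier; in SMD acetonitrile leaves this step's barrier about the same. B3LYP-D3(BJ)/def2-SVP puts this step's gas-phase barrier too low: on the same geometries ωB97M-V/def2-TZVP gives 33.3 kcal/mol.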